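What does the drawing itself settle, before any calculation is asked? The step reads `C/[CH:9]=[CH:7]/[CH:4]=[CH2:3].FC(F)[CH:6]=[O:5]>>C[C@H:9]1[CH:7]=[CH:4][CH2:3][O:5][C@@H:6]1C(F)F`. A methyl group sits on C9, at one end of the four-carbon chain, and the other end of that chain, C3, is a methylene end. In the second molecule the difluoromethyl group sits on C6, the carbon joined to O5.

The step drawn here, read from left to right, is a hetero-Diels-Alder reaction of a diene with a heterodienophile.

Which bonds have to change? Two bonds form: C9-C6 forms at one end of the chain, and C3-O5 forms at the other. C7-C4 rises to a double bond. C9-C7 drops to a single bond, C4-C3 drops to a single bond, and C6-O5 drops to a single bond. The product `C[C@H:9]1[CH:7]=[CH:4][CH2:3][O:5][C@@H:6]1C(F)F` has a six-membered ring, and its methyl and difluoromethyl groups stand on neighbouring ring atoms, C9 and C6.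

The saddle point and the minima on both sides were optimised at B3LYP-D3(BJ)/def2-SVP; every other level here is a single point on those structures. At the saddle point the reacting atoms form a ring of six atoms, in the exo arrangement. Three things remain open. How high is the barrier? Where does the product lie relative to the separated molecules? And how much does each of those numbers depend on the level?

One convention has to be fixed before any energy: what follows is electronic energy at B3LYP-D3(BJ)/def2-SVP in the gas phase, with each barrier counted from the separated molecules, wherever nothing else is named. For the level of the geometry, the calculation finds a 14.4 kcal/mol barrier at B3LYP-D3(BJ)/def2-SVP in the gas phase, in electronic energy, above the separated molecules. Can that number be taken on trust? A single point on the same structures yields a 13.0 kcal/mol barrier at PBE0-D3(BJ)/def2-SVP//B3LYP-D3(BJ)/def2-SVP in the gas phase, in electronic energy, above the separated molecules. The remaining level brings a 24.2 kcal/mol barrier at ωB97X-D/def2-TZVP//B3LYP-D3(BJ)/def2-SVP in the gas phase, in electronic energy, above the separated molecules.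

What about the two ends of the path, which also need a number at each level? The level of the geometry has a -32.0 kcal/mol reaction energy at B3LYP-D3(BJ)/def2-SVP in the gas phase, in electronic energy, between the separate, relaxed molecules of the two sides. The first single point comes to a -40.4 kcal/mol reaction energy at PBE0-D3(BJ)/def2-SVP//B3LYP-D3(BJ)/def2-SVP in the gas phase, in electronic energy, between the separate, relaxed molecules of the two sides. The second single point comes to a -29.7 kcal/mol reaction energy at ωB97X-D/def2-TZVP//B3LYP-D3(BJ)/def2-SVP in the gas phase, in electronic energy, between the separate, relaxed molecules of the two sides.

A sceptic still wants each barrier set directly against the geometry's own level, in the same order of levels. Set against B3LYP-D3(BJ)/def2-SVP, PBE0-D3(BJ)/def2-SVP//B3LYP-D3(BJ)/def2-SVP lowers the barrier, counted from the separated molecules, by 1.4 kcal/mol; both barriers are in electronic energy in the gas phase. For the remaining level, set against B3LYP-D3(BJ)/def2-SVP, ωB97X-D/def2-TZVP//B3LYP-D3(BJ)/def2-SVP raises the barrier, counted from the separated molecules, by 9.8 kcal/mol; both barriers are in electronic energy in the gas phase.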